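`C/[CH:6]=[CH:1]/C(=[OH+])/[CH:9]=[CH:4]/C(F)(F)F`

The bonds at stake, C6-C4, C6-C1 and C9-C4, are read off this reaction: `C/[CH:6]=[CH:1]/C(=[OH+])/[CH:9]=[CH:4]/C(F)(F)F>>C[C@H:6]1[CH+:1]C(O)=[CH:9][C@@H:4]1C(F)(F)F`.

As drawn, from left to right, this step is a Nazarov cyclisation.

What is the starting molecule? It is an open-chain cation with seven carbons in its chain. At the centre of the chain stands a carbon doubly bonded to an oxygen, and that oxygen bears one hydrogen and the formal positive charge. The central carbon has two carbon neighbours, C1 and C9.

What sits on each side of that centre? On one side, C1 is doubly bonded to C6, and C6 bears a methyl group. On the other side, C9 is doubly bonded to C4, and C4 bears a trifluoromethyl group. Each of the four labelled carbons also bears one hydrogen, and both carbon-carbon double bonds are drawn trans.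

Which atoms have to meet? C6 and C4 are the two ends of the five-carbon stretch that runs through C1, the central carbon and C9. They share no bond in the reactant, and three atoms stand between them.

Which bonds change? C6-C4 forms. C6-C1 drops to a single bond, and C9-C4 drops to a single bond. No atom leaves the molecule, so the product is an isomer of the reactant.

What is new in the product? It has a five-membered ring of carbon atoms, closed by C6-C4. C6 and C4 are now stereocentres, each drawn with a defined configuration. The oxygen is now a hydroxy group on the central carbon, that carbon is doubly bonded to C9, and the formal positive charge stands on C1.

B3LYP-D3(BJ)/def2-SVP, gas phase, for energies, geometries and harmonic frequencies alike; in this class one molecule passes through the saddle point, and both barriers count from the reactant at its lowest located minimum.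

Zero-point energy is what a molecule's vibrations keep at absolute zero; a barrier takes in its change from starting point to saddle point.

The barrier goes from 23.6 kcal/mol in electronic energy to 22.8 kcal/mol with zero-point energy: by -0.8 kcal/mol.

Four in five of 133 counted reactions of the class show a correction from -1.0 kcal/mol to -0.5 kcal/mol, median -0.8 kcal/mol.

What to try on a further reaction of the class: take off 0.8 kcal/mol, allow a margin of 0.3 kcal/mol; at least four cases in five stayed inside that.

For this reaction the median correction gives 22.8 kcal/mol, the computed barrier 22.8 kcal/mol: a gap of 0.0 kcal/mol, inside the margin.

How often such an estimate holds was counted on some computed cases of the class; for further cases it may hold less often.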